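Start with what hangs on the atoms that react in `C=CC[N+:5](=[CH2:4])[O-:8].N#C/[CH:1]=[CH:2]/C#N>>C=CC[N:5]1[CH2:4][C@@H:1](C#N)[C@H:2](C#N)[O:8]1`. N5 carries an allyl group, which is drawn unchanged on both sides, and N5 is bonded to the bare methylene end C4 and to the oxygen O8. C1 and C2 are the two alkene carbons, and each bears one cyano group and one hydrogen. The step drawn here, read from left to right, is a 1,3-dipolar cycloaddition of a nitrone to an alkene. Partner A is `C=CC[N+:5](=[CH2:4])[O-:8]`, which bears C4, N5 and O8, and partner B is `N#C/[CH:1]=[CH:2]/C#N`, which bears C1 and C2.

Two bonds have to form: C4-C1 and O8-C2. They close a ring of five atoms, made up of N5, C4, C1, C2 and O8. C1-C2 drops to a single bond, and C4-N5 drops to a single bond as well.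

From these structures the forecaster reasoned that the two cyano groups would make the alkene strongly electron-poor. The forecaster argued that C4 would lead the attack on the alkene and O8 would lag. C4-C1 should therefore be further along than O8-C2 at the transition state. The forecaster expected a definite distance for each forming bond, with O8-C2 stretched out beyond C4-C1. The forecaster reasoned that this alkene should climb to its transition state easily from the complex of the partners.

Now to the saddle point itself. The optimised structure has lengths of 2.09 Å for C4-C1 and 2.03 Å for O8-C2 at the transition state. The forecast of 2.15 Å for C4-C1 turned out 0.06 Å too long, which counts as a hit. The forecast of 2.35 Å for O8-C2 turned out 0.32 Å too long.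

For the next question, by bond order is meant the Wiberg bond order in the IAO basis, by charge the IAO charge, at B3LYP-D3(BJ)/def2-SVP. How far has each forming bond come? C4-C1 stands at 46% of its change in bond order at the transition state, and O8-C2 stands at 40% of its change in bond order. The bond order of C4-C1 at the transition state, 0.45, and that of O8-C2, 0.41, are about the same. Comparing the two new bonds, the blind forecast that C4-C1 would be further along than O8-C2 at the transition state has the numbers leaning in its favour: the changes in bond order put C4-C1 ahead, though it does not lead by enough on every measure for a firm call. Inside the partners, the same structure has C4-N5 with a bond order of 1.34 at the transition state, C1-C2 with a bond order of 1.32 and N5-O8 with a bond order of 1.23. Where does that leave the saddle point between the two ends? The transition state is central, and along the path the bonds change in one stage.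

Which partner hands over electrons on the way up? Partner A has given up 0.16 e of charge at the transition state, and partner B has taken up 0.16 e of charge at the transition state.

What does it cost to bend each partner into this shape, and what comes back once they touch? For the energies below, the setting, unless another is named: electronic energy with zero-point energy, ωB97X-D/def2-TZVP//B3LYP-D3(BJ)/def2-SVP, the gas phase, with a barrier measured from the complex of the two partners. The electronic distortion energy of partner A at B3LYP-D3(BJ)/def2-SVP in the gas phase, 16.6 kcal/mol, is larger than that of partner B, 12.2 kcal/mol. Set against these costs comes an electronic interaction energy of -30.3 kcal/mol between the two distorted partners at the transition state at B3LYP-D3(BJ)/def2-SVP in the gas phase.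

How high is the climb? The calculation gives a barrier of 13.7 kcal/mol at ωB97X-D/def2-TZVP//B3LYP-D3(BJ)/def2-SVP in the gas phase, in electronic energy with zero-point energy, above the complex of the two partners. The blind forecast of 11.0 kcal/mol for the barrier in electronic energy with zero-point energy above the complex of the two partners at ωB97X-D/def2-TZVP//B3LYP-D3(BJ)/def2-SVP in the gas phase turned out 2.7 kcal/mol too low. Where does the step end? The ring closes with a reaction energy of -17.8 kcal/mol at ωB97X-D/def2-TZVP//B3LYP-D3(BJ)/def2-SVP in the gas phase, in electronic energy with zero-point energy, between the minima at the two ends of the path.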